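In `FC(F)(F)[C:8]#[N+:3][O-:1].COC[C:6]#[CH:7]>>COC[c:6]1[c:8](C(F)(F)F)[n:3][o:1][cH:7]1` the two bonds that have to be made are C8-C6 and O1-C7, and none has to be broken.

The step drawn here, read from left to right, is a 1,3-dipolar cycloaddition of a nitrile oxide to an alkyne.

The left side holds two small molecules. The nitrile oxide is trifluoroacetonitrile oxide, a chain of C8, N3 and O1 with a triple bond from C8 to N3 and a single bond from N3 to O1. N3 carries the formal positive charge, O1 the formal negative charge, and C8 bears the trifluoromethyl group. The alkyne is methyl propargyl ether, a terminal alkyne: C7 bears the hydrogen, and C6 bears the methoxymethyl group, a methylene linked through oxygen to a methyl group.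

The right side holds one molecule, an isoxazole, a five-membered ring drawn aromatic and free of formal charges. Both triple bonds of the left side are gone. The ring runs O1, N3, C8, C6, C7 and back to O1. The trifluoromethyl and methoxymethyl groups stand on neighbouring ring carbons, and the ring's one hydrogen stands on the carbon bonded to oxygen.

Electronic energies in the gas phase are used throughout; each reaction energy is taken between the separate, relaxed molecules of the two sides; one set of geometries, optimised at B3LYP-D3(BJ)/def2-SVP, serves both levels.

This step's reaction energy is -87.9 kcal/mol at B3LYP-D3(BJ)/def2-SVP and -81.8 kcal/mol at B3LYP-D3(BJ)/def2-TZVP: the reaction energy shifts by +6.1 kcal/mol.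

Among the 231 steps counted for this class, the median shift is +6.5 kcal/mol, with eight of ten between +5.4 kcal/mol and +7.7 kcal/mol; this step is among those counted and lies inside that span.

For a further step of this class, the estimate of the reaction energy at B3LYP-D3(BJ)/def2-TZVP is the value at B3LYP-D3(BJ)/def2-SVP plus 6.5 kcal/mol; 1.2 kcal/mol is the margin, as far as that span reaches from the median; it is the shift's spread that the margin measures: how near either level comes to the true value is another matter.

Worked on this step, -87.9 kcal/mol plus 6.5 kcal/mol makes -81.4 kcal/mol; at B3LYP-D3(BJ)/def2-TZVP the calculation gives -81.8 kcal/mol, 0.4 kcal/mol away, inside the margin.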